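`C=N/[CH:2]=[C:4](/[OH:9])[C:7](N)=O`

In the reactant, C2 carries one hydrogen and the nitrogen of an imine with a methylene end, while C4 carries the hydroxyl oxygen O9 and C7, the carbonyl carbon of a primary amide group, and a double bond joins C2 to C4: `C=N/[CH:2]=[C:4](/[OH:9])[C:7](N)=O>>[H]/[O+:9]=[C-:4]/[CH:2](N=C)[C:7](N)=O`. A class here gathers steps in which the same bonds change; in this step a carbon-carbon bond forms, a carbon-carbon bond breaks, a carbon-oxygen single bond becomes a double bond and a carbon-carbon double bond becomes a single bond; its fellow members are steps that start from one molecule, from a public data set, recomputed here. In the steps of one class the same bonds change and the same ones share an atom; the members have at most 10 non-hydrogen atoms.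

The molecule on the left is a neutral enol whose amide group stands on the carbon that bears the hydroxyl oxygen. The bond from that group to the enol carbon is the one that is lost: C7-C4 breaks. The same carbon C7 is bonded to the neighbouring atom in the product, where C7-C2 is the new bond. In the same step, C4-C2 drops to a single bond and C4-O9 rises to a double bond. At the saddle point, C2, C4 and C7 form a three-membered ring, and O9 lies outside it. In the product, C2 bears four single bonds: to its hydrogen, the imine nitrogen, C7 and C4. C4 now has C2 and O9 as its two neighbours and a formal negative charge, and O9, with its hydrogen, has a formal positive charge.

The two barriers told here count from the minimum at the reactant end of the path; in this class one molecule passes through the saddle point; all at B3LYP-D3(BJ)/def2-SVP in the gas phase, the geometries and harmonic frequencies too. Zero-point energy is what a molecule's vibrations keep at absolute zero; a barrier takes in its change from starting point to saddle point. -2.5 kcal/mol: that is the correction of this step, whose barrier is 81.5 kcal/mol in electronic energy and 79.0 kcal/mol with zero-point energy. -1.9 kcal/mol is the median correction over 65 of the class's steps, and -2.5 kcal/mol to -1.4 kcal/mol holds four in five of them; the step told here lies at the lower end of that range. With only the electronic barrier of a further step in hand: take off 1.9 kcal/mol, keep 0.6 kcal/mol as margin; at least four of five counted steps lay inside. The rule's answer for this step is 79.6 kcal/mol, the calculated barrier 79.0 kcal/mol; they part by 0.6 kcal/mol: inside the margin.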